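`N[c:7]1[n:2][nH][c:1](O)[cH:3]1`

One new bond has to be made here: C1-N2 forms. Nothing is cut outright. The starting material is `N[c:7]1[n:2][nH][c:1](O)[cH:3]1`, a five-membered ring in which C1 carries the hydroxyl group, C7 carries the amino group, C3 lies between those two carbons, and N2 is the ring nitrogen next to C7. C1 and N2 are both attached to the nitrogen that bears a hydrogen, so joining them closes a small ring of C1, N2 and that nitrogen. The product `N[C:7]1=[CH:3][C:1]2(O)N[N:2]12` is therefore bicyclic, and C1 and N2 are shared by both of its rings.

The rest of the change is a reshuffling of the ring bonds as drawn. In the product C1 has four single bonds: to the hydroxyl oxygen, to the nitrogen with the hydrogen, to N2 and to C3. The one double bond left in the product drawing lies between C7 and C3, and N2 is held by single bonds only. At the saddle point the reacting atoms C1 and N2 form a ring of three atoms with the bridging nitrogen.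

The geometries, meaning the saddle point and the minimum on either side of it, were found at B3LYP-D3(BJ)/def2-SVP in the gas phase. Every other level is an energy evaluation on those same structures.

As someone who reads such results with a flask in mind, I ask plain questions. How high is the climb from the starting material to the top of the path? What does the bicyclic product cost against the starting material? And by how much does the answer move when the level is changed while the structures stay as they are?

A word on bookkeeping comes before any energy: unless something else is named, an energy here is an electronic energy at B3LYP-D3(BJ)/def2-SVP in the gas phase, and a barrier is counted from the minimum at the reactant end of the path.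

As for the climb, with the saddle point and the minima on both sides kept as optimised at B3LYP-D3(BJ)/def2-SVP, the barrier in electronic energy above the minimum at the reactant end of the path in the gas phase comes to 84.7 kcal/mol at B3LYP-D3(BJ)/def2-SVP, 84.2 kcal/mol at B3LYP/def2-SVP, 81.9 kcal/mol at M06-2X/def2-TZVP and 80.2 kcal/mol at ωB97M-V/def2-TZVP.

Next the cost of the product. At the geometry's own level the calculation gives a 76.2 kcal/mol reaction energy in electronic energy between the minima at the two ends of the path at B3LYP-D3(BJ)/def2-SVP in the gas phase. Leaving the dispersion term out, it gives a 75.6 kcal/mol reaction energy in electronic energy between the minima at the two ends of the path at B3LYP/def2-SVP//B3LYP-D3(BJ)/def2-SVP in the gas phase. The next level in the series yields a 70.8 kcal/mol reaction energy in electronic energy between the minima at the two ends of the path at M06-2X/def2-TZVP//B3LYP-D3(BJ)/def2-SVP in the gas phase. The final one yields a 70.3 kcal/mol reaction energy in electronic energy between the minima at the two ends of the path at ωB97M-V/def2-TZVP//B3LYP-D3(BJ)/def2-SVP in the gas phase.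

Now the shifts in the climb against the geometry's own level, in the same order. As for dispersion, at B3LYP-D3(BJ)/def2-SVP, in electronic energy, the D3(BJ) dispersion term moves the barrier, counted from the minimum at the reactant end of the path, by 0.4 kcal/mol, which counts as about the same. For the second comparison, in electronic energy in the gas phase, the change from B3LYP-D3(BJ)/def2-SVP to M06-2X/def2-TZVP//B3LYP-D3(BJ)/def2-SVP lowers the barrier, counted from the minimum at the reactant end of the path, by 2.8 kcal/mol. For the third, in electronic energy in the gas phase, the change from B3LYP-D3(BJ)/def2-SVP to ωB97M-V/def2-TZVP//B3LYP-D3(BJ)/def2-SVP lowers the barrier, counted from the minimum at the reactant end of the path, by 4.5 kcal/mol.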